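Exam question: for the step `C1CC1[C@@H:1]([CH:3]=[CH2:2])[S:6][C:5]#[N:8]>>C1CC1/[CH:1]=[CH:3]/[CH2:2][N:8]=[C:5]=[S:6]`, which bonds change, in what sequence do they change, and how high is the barrier?

C1 carries the cyclopropyl ring and the sulfur S6, and it is joined to C3. C3 is double-bonded to the methylene end C2. S6 bears the cyano group, in which C5 is triple-bonded to N8. N8-C2 forms and S6-C1 breaks. C3-C2 drops to a single bond, C5-N8 drops to a double bond, C1-C3 rises to a double bond, and C5-S6 rises to a double bond. The reacting atoms C1, C3, C2, N8, C5 and S6 form a ring of six atoms at the transition state.

The step drawn here, read from left to right, is a [3,3]-sigmatropic rearrangement of an allylic cyanate or thiocyanate to an isocyanate or isothiocyanate.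

The forecaster reasoned that the step could hold no intermediate and would run through one cyclic transition state in a single stage. It reasoned that the cyclopropyl ring should stabilize partial positive charge at C1 as the sulfur departs, and that S6-C1 should therefore loosen ahead of N8-C2 formation. The forecaster judged the nitrogen end of the thiocyanate a weak nucleophile, which would make bond making at C2 lag. The forecaster judged the product more stable than the reactant and concluded that the transition state would not be pushed late. It expected a central position, with bond breaking advanced and bond making incomplete. The forecaster thought the cyclopropyl ring should lower the barrier by assisting the loosening at C1.

For the energies that come next, unless something else is named, barriers are counted from the minimum at the reactant end of the path and given in electronic energy, in the gas phase, at B3LYP-D3(BJ)/def2-SVP. By bond order is meant the Wiberg bond order in the IAO basis, by charge the IAO charge.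

The blind forecast that the path would run in one stage holds: the path has a single stage.

Where does the transition state lie? The transition state is reached at 50% of the stretch of the path in which the bonds change. For N8-C2 and S6-C1, 50% into the stretch of the path in which the bonds change, the electronic energy at B3LYP-D3(BJ)/def2-SVP in the gas phase stands at 14.2 kcal/mol above the minimum at the reactant end of the path; N8-C2 is 2.22 Å long (bond order 0.26), S6-C1 is 2.68 Å long (0.27). S6-C1 is further along than N8-C2 at the transition state. The blind forecast that the transition state would be central holds: the two forming and breaking bonds have made 48% of their change in bond order at the transition state, on average: by that measure (under 40% early, over 60% late) it is central; where it lies on the way, in per cent of the stretch, is another measure.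

How high is the climb? The calculation gives a 23.5 kcal/mol barrier above the minimum at the reactant end of the path, in electronic energy at ωB97M-V/def2-TZVP//B3LYP-D3(BJ)/def2-SVP in the gas phase. The path's own profile has a 14.2 kcal/mol barrier above the minimum at the reactant end of the path, in electronic energy at B3LYP-D3(BJ)/def2-SVP in the gas phase. The blind forecast of 24.0 kcal/mol for the barrier in electronic energy above the minimum at the reactant end of the path at B3LYP-D3(BJ)/def2-SVP in the gas phase turned out 9.8 kcal/mol too high.

In what sequence do the two bonds change? The blind forecast that S6-C1 would change before N8-C2 along the path holds: along the path N8-C2 lags behind S6-C1. S6-C1 reaches half of its change at 34% of the stretch of the path in which the bonds change, while N8-C2 reaches half of its change at 63% of that stretch.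

Once more for N8-C2 and S6-C1, 99% into the stretch of the path in which the bonds change, the electronic energy at B3LYP-D3(BJ)/def2-SVP in the gas phase stands at 3.8 kcal/mol below the minimum at the reactant end of the path; N8-C2 is 1.50 Å long (bond order 0.90), S6-C1 is 3.17 Å long (0.02). From the point at 99% of that stretch the energy has 9.5 kcal/mol yet to fall to the minimum at the product end of the path. The step has a reaction energy of -13.3 kcal/mol between the minima at the two ends of the path, in electronic energy at B3LYP-D3(BJ)/def2-SVP in the gas phase. This step's reaction energy is better taken from ωB97M-V/def2-TZVP, which on the same geometries gives -4.9 kcal/mol.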